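Read off the drawing, `O=[c:5]1[o:4][n:9][c:6](-[c:3]2cccc(-c3cccc(F)c3)c2)[o:1]1>>O=[C:5]=[O:4].Fc1cccc(-c2ccc[c:3]([N:9]=[C:6]=[O:1])c2)c1`, one bond has to be made, C3-N9, and three have to be broken, C3-C6, N9-O4 and C5-O1. The step drawn here, read from left to right, is a loss of carbon dioxide from a dioxazolone to an isocyanate (the Lossen type). The reactant `O=[c:5]1[o:4][n:9][c:6](-[c:3]2cccc(-c3cccc(F)c3)c2)[o:1]1` is a five-membered ring with a carbonyl group and an aryl group on it. Going round that ring, the atoms run C5, O4, N9, C6, O1 and back to C5. C5 is the carbonyl carbon: it carries an oxygen outside the ring and stands between O4 and O1. C6 stands between N9 and O1 and carries the aryl group through C3, a benzene ring carbon. That benzene ring has a second benzene ring meta to C3, and the second ring has a fluorine meta to its own link. The product side holds two separate molecules. One is carbon dioxide, `O=[C:5]=[O:4]`, made up of C5, O4 and the carbonyl oxygen, and in it O4-C5 rises to a double bond. The other is the aryl isocyanate `[O:1]=[C:6]=[N:9][c:3]1cccc(-c2cccc(F)c2)c1`. C3 passes from C6 to N9, and N9 now has the aryl group on one side and C6 on the other. C6-O1 rises to a double bond, and C6 is the middle atom of the chain of N9, C6 and O1, with O1 at its end. Reaction energies are differences between the separate, relaxed molecules of the two sides; only the level of the energy changes: the geometries are those of B3LYP-D3(BJ)/def2-SVP; all energies are electronic energies in the gas phase. The reaction energy of this step is -41.0 kcal/mol at B3LYP-D3(BJ)/def2-SVP, -44.9 kcal/mol at B3LYP-D3(BJ)/def2-TZVP: the reaction energy shifts by -3.9 kcal/mol. Within the class, over 256 counted steps, the median shift is -3.9 kcal/mol, with eight of ten between -4.5 kcal/mol and -3.5 kcal/mol; this step is among those counted and lies inside that span. Given a further step of the class, take 3.9 kcal/mol off the value at B3LYP-D3(BJ)/def2-SVP, and the result estimates its reaction energy at B3LYP-D3(BJ)/def2-TZVP, give or take 0.6 kcal/mol (how far the span above reaches from its median); what the margin covers is the shift's spread among the counted steps, not the error of either level. Worked on this step, -41.0 kcal/mol less 3.9 kcal/mol makes -44.9 kcal/mol: the value at B3LYP-D3(BJ)/def2-TZVP, to the tenth.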